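At the reactant end of the path there are two partners, each with every bond as drawn. Written out with labels on the atoms that matter, the step is `CC[C:2](CC)=[O+:4][O-:5].CC(C)[OH:1]>>CC[C:2](CC)([O:4][OH:5])[O:1]C(C)C`. In the left-hand molecule, C2 carries two ethyl groups and a double bond to O4. O4 bears a positive charge and O5, bonded to it, bears a negative one. The alcohol has O1 on a carbon with two methyl groups, and H1 sits on O1. On the right-hand side there is one molecule. C2 now has four single bonds, two to the ethyl groups, one to O1 and one to O4. O1 keeps its carbon with the two methyl groups, and O4 is joined to O5, which carries the former H1. No atom on that side carries a formal charge.

As drawn, from left to right, this step is an addition of the O-H bond of a single water or alcohol molecule across a carbonyl oxide, computed in the gas phase.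

Counting bonds across the arrow is quick work. Two bonds form and one breaks. C2-O1 forms, and the alcohol oxygen ends up on the carbon that held the double bond. O5-H1 forms, and the hydrogen ends up on the outer oxygen. O1-H1 breaks. C2-O4 drops to a single bond.

For the energies from here on, unless something else is named, barriers are counted from the complex of the two partners and given in electronic energy, in the gas phase, at B3LYP-D3(BJ)/def2-SVP. Bond orders are Wiberg bond orders in the IAO basis.

Watch C2, O1, O5 and H1 in the calculation: at 24% of the stretch of the path in which the bonds change, the electronic energy at B3LYP-D3(BJ)/def2-SVP in the gas phase is 7.6 kcal/mol above the complex of the two partners, with C2-O1 at 2.19 Å (bond order 0.17), O5-H1 at 1.62 Å (0.18), O1-H1 at 1.02 Å (0.69).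

Where does the transition state lie on this stretch? The transition state is reached at 44% of the stretch of the path in which the bonds change. Is that early or late? Early or late is judged here by the bond orders: on average the three forming and breaking bonds have come 32% of their way at the transition state (early under 40%, late over 60%), which makes it early; the place on the way, in per cent of the stretch, is a second measure. How high does the path go there? The calculation has a 9.4 kcal/mol barrier above the complex of the two partners, in electronic energy at B3LYP-D3(BJ)/def2-SVP in the gas phase. Next to that figure stands a 10.2 kcal/mol barrier above the complex of the two partners, in electronic energy at ωB97M-V/def2-TZVP//B3LYP-D3(BJ)/def2-SVP in the gas phase.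

Do O5-H1 and O1-H1, the two bonds to H1, change together or one after the other? Along the path O5-H1 and O1-H1 change together. How far along the stretch does each reach the midpoint of its change? O5-H1 reaches half of its change at 50% of the stretch of the path in which the bonds change, and O1-H1 reaches half of its change at 50% of that stretch. And where does C2-O1 reach the midpoint of its change? C2-O1 reaches half of its change at 52% of that stretch. The path has a single stage.

Now back to C2, O1, O5 and H1 in the calculation: at 76% of the stretch of the path in which the bonds change, the electronic energy at B3LYP-D3(BJ)/def2-SVP in the gas phase is 6.0 kcal/mol below the complex of the two partners, with C2-O1 at 1.72 Å (bond order 0.72), O5-H1 at 1.00 Å (0.73), O1-H1 at 1.64 Å (0.14).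

The point at 76% of that stretch is not the path's end: its energy stands 16.6 kcal/mol above the minimum at the product end of the path. The step carries a reaction energy of -22.6 kcal/mol between the minima at the two ends of the path, in electronic energy at B3LYP-D3(BJ)/def2-SVP in the gas phase.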